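The question: how high is the barrier of the step `C=C/[CH:8]=[C:1](c1ncco1)\[CH:9]=[CH:2]/[CH3:7]>>C=C[CH2:8]/[C:1](c1ncco1)=[CH:9]\[CH:2]=[CH2:7]`, and what does its transition state look like?

On seeing these structures the forecaster thought that the substituents would decide the energetics of the step more than its mechanism. As drawn, from left to right, this step is a [1,5]-sigmatropic hydrogen shift. In the reactant C7 is a methyl carbon at one end of the chain C7, C2, C9, C1, C8. C8 at the other end carries a vinyl group, and C1 carries the oxazole ring. H7-C7 breaks and H7-C8 forms. C2-C9 and C1-C8 drop to single bonds, and C7-C2 and C9-C1 rise to double bonds.

The forecaster pictured the vinyl group, the C1-C8 double bond, the oxazole ring and the C2-C9 double bond as one extended conjugated array in the reactant. The forecaster reasoned that the product would cut the vinyl group off from that array and create a terminal alkene at C7-C2. It reasoned that overall conjugation would be lost, so the step should run uphill. An uphill step should push the transition state toward the product, so the forecaster concluded that the saddle point would be late. The bond forming to C8 should then be somewhat shorter than the bond breaking at C7. The forecaster argued that the vinyl group on C8 would delocalize the character developing at the two ends of the chain. That should keep the barrier from climbing much past that of the unsubstituted parent, and the oxazole ring on C1 should help little. The forecaster inferred a value for the barrier and one for each of the two distances to H7.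

Now the calculation. Here the level is ωB97M-V/def2-TZVP//B3LYP-D3(BJ)/def2-SVP in the gas phase, energies are told in electronic energy and a barrier is measured from the reactant at its lowest located minimum, save where something else is named. For the climb to the saddle point the calculation gives a 41.2 kcal/mol barrier at ωB97M-V/def2-TZVP//B3LYP-D3(BJ)/def2-SVP in the gas phase, in electronic energy, above the reactant at its lowest located minimum. The blind forecast of 34.0 kcal/mol for the barrier in electronic energy above the reactant at its lowest located minimum at ωB97M-V/def2-TZVP//B3LYP-D3(BJ)/def2-SVP in the gas phase came out 7.2 kcal/mol too low. For the step as a whole it has a reaction energy of 2.4 kcal/mol at ωB97M-V/def2-TZVP//B3LYP-D3(BJ)/def2-SVP in the gas phase, in electronic energy, between the reactant and the product, each at its lowest located minimum.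

The geometry comes next. The bond that breaks begins with an H7-C7 distance of 1.10 Å at the reactant end of the path, and the path brings it to an H7-C7 distance of 1.42 Å at the transition state. The forecast of 1.44 Å for H7-C7 came out 0.02 Å too long, which counts as a hit. The bond that forms ends with an H7-C8 distance of 1.10 Å at the product end of the path, and the optimised saddle point has an H7-C8 distance of 1.46 Å at the transition state. The forecast of 1.40 Å for H7-C8 came out 0.06 Å too short, which counts as a hit. H7-C7 at the transition state, 1.42 Å, is shorter than H7-C8, 1.46 Å.

How far has each bond come? Bond orders are Wiberg bond orders in the IAO basis and charges are IAO charges, at B3LYP-D3(BJ)/def2-SVP. At the hydrogen the saddle point shows H7-C8 with a bond order of 0.43 at the transition state and H7-C7 with a bond order of 0.47. Along the carbon chain the same structure has C7-C2 with a bond order of 1.40 and C9-C1 with a bond order of 1.42. The other two links of the chain show C2-C9 with a bond order of 1.43 and C1-C8 with a bond order of 1.24. H7-C8 stands at 47% of its change in bond order, and H7-C7 stands at 51% of its change in bond order. H7-C7 and H7-C8 are about equally far along at the transition state. The path runs in one stage, and along the path H7-C7 and H7-C8 change together. The two forming and breaking bonds have made 49% of their change in bond order on average at the transition state. The blind forecast that the transition state would be late does not hold: the saddle point is central.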